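How stretched is the breaking carbon-oxygen bond at the top of the climb, and how high is that climb? The case at hand is a single step: `c1ccc([C@@H:2]2[CH:9]=[CH:7][O:8]2)nc1>>c1ccc(/[CH:2]=[CH:9]\[CH:7]=[O:8])nc1`. The step drawn here, read from left to right, is a four-electron ring opening of a 2H-oxete.

On the left stands a four-membered ring of O8, C2, C9 and C7, with a double bond between C7 and C9. C2 is the ring's one saturated carbon; it holds a hydrogen and a pyridine ring, attached through the carbon next to the ring nitrogen. On the right the ring is gone and an open chain remains, with the pyridine ring still on C2. Reading the two drawings against each other, O8-C2 breaks, and no bond forms between atoms that were apart. The other three ring bonds change in kind only: C9-C2 rises to a double bond, O8-C7 rises to a double bond, and C7-C9 drops to a single bond.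

That leaves several questions open. How long is O8-C2 at the saddle point? Do the three other bonds move along with it, or does the breaking bond run ahead of them? Which end of the breaking bond takes up electrons, and does C2, the carbon bearing the pyridine ring, hand any over? Where between the ring and the chain does the transition state lie?

The charges are IAO charges and the bond orders are of Wiberg's kind, in the IAO basis, at B3LYP-D3(BJ)/def2-SVP. Begin with the length: the path sets out with O8-C2 at 1.48 Å at the reactant end of the path, and the saddle point has O8-C2 at 2.03 Å at the transition state. O8-C2 has made 50% of its change in bond order, with an O8-C2 bond order of 0.48. The three remaining ring bonds stand at an O8-C7 bond order of 1.37, a C9-C2 bond order of 1.23 and a C7-C9 bond order of 1.52.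

As for the electrons, the calculation places -0.37 e on O8 at the reactant end of the path and then -0.42 e on O8 at the transition state. The other end of that bond carries 0.10 e on C2 at the reactant end of the path and then 0.08 e on C2 at the transition state. The transition state is central, and the path runs in one stage.

What does reaching that point cost? For that question, what follows is electronic energy at ωB97M-V/def2-TZVP on geometries from B3LYP-D3(BJ)/def2-SVP in the gas phase wherever nothing else is named, with each barrier counted from the reactant at its lowest located minimum. The climb from the ring comes out as a barrier of 32.2 kcal/mol in electronic energy above the reactant at its lowest located minimum at ωB97M-V/def2-TZVP//B3LYP-D3(BJ)/def2-SVP in the gas phase. Where does the step end? It closes with a -24.2 kcal/mol reaction energy in electronic energy between the separate, relaxed molecules of the two sides at ωB97M-V/def2-TZVP//B3LYP-D3(BJ)/def2-SVP in the gas phase.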